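I start with what the forecaster could see. It saw the structures, the bonds that change, the level, the medium and what was being asked. It saw no number of the calculation. I take the same seat and read the step as drawn: `F/[CH:5]=[CH:7]/[CH:8]=[CH:1]/COC/[CH:6]=[CH:9]/Cl>>F[C@H:5]1[CH:7]=[CH:8][C@H:1]2COC[C@@H:6]2[C@H:9]1Cl`.

The step drawn here, read from left to right, is an intramolecular Diels-Alder reaction.

I walk along the reactant. A fluorine sits on C5. C5 is double-bonded to C7, C7 is single-bonded to C8, and C8 is double-bonded to C1. From C1 a methylene group leads to the ether oxygen, and a second methylene group leads on to C6. C6 is double-bonded to C9, and C9 carries the chlorine. The tether between C1 and C6 therefore holds three atoms. Two bonds form, C5-C9 and C1-C6. C7-C8 rises to a double bond. C5-C7, C8-C1 and C9-C6 each drop to a single bond. Now I count the rings of the product. A six-membered carbon ring is fused to a five-membered ring holding the oxygen.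

That is all I can read off the drawing. The rest is expectation, and it belongs to the forecaster. The forecaster reasoned that neither halogen would polarise the two partners strongly. It thought that their mild pull would partly cancel, and it expected no electronic help for the step. The forecaster expected the cost of building the ether ring and the lost conjugation in the fluorinated diene to push the barrier above that of an unsubstituted case. The forecaster pictured the short tether holding C6 close to C1, so that contact should be the short one. The forecaster expected C5-C9 to stay noticeably longer because both halogens would press on that contact. The forecaster concluded that the transition state should be early because that bond would still be long and both pi systems would remain largely intact.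

Now I turn to the calculation. What follows is electronic energy at ωB97M-V/def2-TZVP on geometries from B3LYP-D3(BJ)/def2-SVP in the gas phase, with each barrier counted from the reactant at its lowest located minimum, wherever nothing else is named. I begin with the height of the climb. The calculation gives a barrier of 29.7 kcal/mol above the reactant at its lowest located minimum, in electronic energy at ωB97M-V/def2-TZVP//B3LYP-D3(BJ)/def2-SVP in the gas phase. The blind forecast of 25.0 kcal/mol for the barrier in electronic energy above the reactant at its lowest located minimum at ωB97M-V/def2-TZVP//B3LYP-D3(BJ)/def2-SVP in the gas phase came out 4.7 kcal/mol too low.

Next I take the whole step from end to end. It comes with a -37.1 kcal/mol reaction energy between the reactant and the product, each at its lowest located minimum, in electronic energy at ωB97M-V/def2-TZVP//B3LYP-D3(BJ)/def2-SVP in the gas phase.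

I move to the saddle point itself. The optimised structure carries a single imaginary frequency of 471i cm-1. Along the path the bonds change in one stage. I want to see how the motion is shared out in that mode. Of the stretching of the two forming bonds in the imaginary mode, C5-C9 makes up 56%.

Now the geometry, one bond at a time. I take the bond between the two halogen-bearing carbons. The saddle point has C5-C9 measuring 2.34 Å at the transition state. The forecast of 2.45 Å for C5-C9 came out 0.11 Å too long, which counts as a hit.

I go on to the tethered bond. The same structure shows C1-C6 measuring 2.16 Å. The forecast of 2.15 Å for C1-C6 came out 0.01 Å too short, which counts as a hit.

For scale I look at the finished bonds. The path ends with C5-C9 measuring 1.56 Å at the product end of the path and C1-C6 measuring 1.54 Å.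

Next I turn to the electrons in these bonds. Bond orders are Wiberg bond orders in the IAO basis and charges are IAO charges, at B3LYP-D3(BJ)/def2-SVP. The new contacts show a C5-C9 bond order of 0.31 at the transition state and a C1-C6 bond order of 0.36. The old framework carries a C7-C8 bond order of 1.37, a C5-C7 bond order of 1.48 and a C8-C1 bond order of 1.46. The remaining bond shows a C9-C6 bond order of 1.49.

I put these on a common scale. Measured that way, C5-C9 stands at 32% of its change in bond order, and C1-C6 stands at 37% of its change in bond order. On average the two forming bonds stand at 35% of their change in bond order. The pair of new bonds has a synchronicity of 0.93 at the transition state.

One question remains: where the saddle point lies on the path. The blind forecast that the transition state would be early holds: this is an early transition state.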